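The bonds to make and break stand in `FC(F)(F)[C:3]#[CH:2].C[B:4](C)[Cl:9]>>C[B:4](C)/[C:3](C(F)(F)F)=[CH:2]\[Cl:9]`: C3-B4 and C2-Cl9 form, and B4-Cl9 breaks. The step drawn here, read from left to right, is a haloboration of an alkyne, boron and the halogen adding to one side over four centres. The alkyne `[CH:2]#[C:3]C(F)(F)F` is a terminal one, with a hydrogen on C2 and a trifluoromethyl group on C3. Its two ends carry different substituents, which gives boron and chlorine two distinct carbons to add to. The partner `C[B:4](C)[Cl:9]` is a neutral borane: B4 bears two methyl groups and the chlorine Cl9, three substituents in all, and neither atom carries a formal charge. In the product `C[B:4](C)/[C:3](=[CH:2]\[Cl:9])C(F)(F)F`, C3-C2 is drawn as a double bond. C3 now bears boron beside the trifluoromethyl group, and C2 bears chlorine beside its hydrogen. B4 has swapped Cl9 for C3 as its third substituent, and B4 and Cl9 stand cis across the new double bond. Geometries from B3LYP-D3(BJ)/def2-SVP; on them electronic energies in the gas phase, barriers from the separated molecules. -1.4 kcal/mol: by so much this step's barrier moves from M06-2X/def2-TZVP, 21.1 kcal/mol, to ωB97M-V/def2-TZVP, 19.7 kcal/mol. Among the 53 steps of its class computed alike the median move is -2.4 kcal/mol; between -3.1 kcal/mol and -1.9 kcal/mol lie eight of ten: this step lies over the upper end of that span. The barrier at ωB97M-V/def2-TZVP of a next step computed alike is estimated by its barrier at M06-2X/def2-TZVP with the class's median added, give or take 0.7 kcal/mol: it held in eight of ten or more of these steps. This step's own barriers, 21.1 kcal/mol at M06-2X/def2-TZVP and 19.7 kcal/mol at ωB97M-V/def2-TZVP, differ by 1.4 kcal/mol; with the median added the sum reads 18.7 kcal/mol and misses by 1.0 kcal/mol: outside the allowance. None of the 53 steps counted is this step.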